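`COC(=O)c1ccc([S@@:9](=O)[O:6][CH2:1][CH:7]=[CH2:5])cc1>>COC(=O)c1ccc([S@:9](=O)([CH2:5][CH:7]=[CH2:1])=[O:6])cc1`

`O=[S@:9](c1cccc(Cl)c1)[O:6][CH2:1][CH:7]=[CH2:5]>>O=[S@@:9](c1cccc(Cl)c1)([CH2:5][CH:7]=[CH2:1])=[O:6]`

Each of the two reactions drawn here, read from left to right, is a [2,3] rearrangement of an allyl sulfinate to an allyl sulfone.

The single change between the two structures is the aryl group on S9: a 4-(methoxycarbonyl)phenyl group in the 4-(methoxycarbonyl)phenyl member, a 3-chlorophenyl group in the 3-chlorophenyl member. The 4-(methoxycarbonyl)phenyl member carries its methyl ester group para to the ring carbon bonded to S9, and the 3-chlorophenyl member carries its chlorine meta to that carbon. The aryl group sits directly on S9, an atom that gains a bond, while the ester group and the chlorine stand on the ring, outside the reacting atoms. Each reactant is an allyl sulfinate: S9 bears the aryl group, a terminal oxygen and O6, and O6 is joined to the allyl chain at C1, with C7 as the middle carbon and C5 as the terminal alkene carbon. In both reactions the C5-S9 bond forms and the C1-O6 bond breaks. C5-C7 drops to a single bond, C7-C1 rises to a double bond, and O6-S9 rises to a double bond. The reacting atoms S9, O6, C1, C7 and C5 form a ring of five atoms in the transition state. The terminal oxygen on S9 and the bond from S9 to the aryl ring stay as drawn. Each product is an allyl sulfone: S9 carries two oxygens, the aryl group and the allyl chain, now attached through C5, with C1 as the methylene end.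

No lower barrier is named where the two lie within 1.0 kcal/mol; the geometries come from B3LYP-D3(BJ)/def2-SVP for both kinds of energy, the harmonic frequencies from the same level; the numbers compared are barriers at B3LYP-D3(BJ)/def2-SVP in the gas phase; both members' barriers are counted from the reactant at its lowest located minimum; a free energy here means 298.15 K and an ideal gas at 1 atm for every molecule.

In electronic energy the barrier is 35.0 kcal/mol for the 4-(methoxycarbonyl)phenyl member and 36.4 kcal/mol for the 3-chlorophenyl member; between the two lies a gap of 1.4 kcal/mol, the 4-(methoxycarbonyl)phenyl member being the lower.

In free energy one finds a barrier of 35.1 kcal/mol for the 4-(methoxycarbonyl)phenyl member and of 35.9 kcal/mol for the 3-chlorophenyl member: the two lie 0.8 kcal/mol apart, too close to call.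

The 4-(methoxycarbonyl)phenyl member's barrier moves by +0.1 kcal/mol from electronic energy to free energy, the 3-chlorophenyl member's by -0.5 kcal/mol; the gap, the 3-chlorophenyl member's barrier less the 4-(methoxycarbonyl)phenyl member's, goes from +1.4 kcal/mol to +0.8 kcal/mol: a move of 0.6 kcal/mol.

Among 97 counted pairs that 65 reactions of the class form, the same change of the kind of energy moves a barrier by 0.5 kcal/mol in the median and a pair's gap by 0.7 kcal/mol, sizes without sign; eight of ten gaps move by 1.4 kcal/mol or less; the order that is called in electronic energy, in 66 pairs, stands in free energy in 44, is turned round in none and is too close to call in 22; this pair is one of those counted.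

Where a further pair of the class comes in, the gap in free energy is estimated as the gap in electronic energy, plus or minus 1.4 kcal/mol in eight cases of ten; against a gap's 0.7 kcal/mol, a barrier's own median move is 0.5 kcal/mol: no more; what is counted is how the change of the kind of energy carries through a pair, not the error of the harmonic treatment.

With 0.6 kcal/mol, the move of this pair's gap lies within the 1.4 kcal/mol that eight of ten keep; the 4-(methoxycarbonyl)phenyl member has the lower barrier in electronic energy; in free energy the two are too close to call.

How often such an estimate holds was counted on some computed cases of the class; for further cases it may hold less often.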